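Look at `C[N:1]([OH:8])[CH2:7]O` and at `C[NH:1][CH:7](O)[OH:8]` side by side. The forecaster thought at once of a double shift over one nitrogen-carbon pair, and it pictured the hydroxyl group going from nitrogen to carbon against a hydrogen going the opposite direction. What can you read off the drawing yourself? In the reactant N1 bears O8 and C7 bears H7. In the product N1 bears the former H7 and C7 bears O8. Two bonds form, N1-H7 and C7-O8. Two bonds break, C7-H7 and N1-O8. The reacting atoms make a ring of four atoms at the saddle point.

How high should the barrier be? The forecaster reasoned that two bonds would have to be partly broken at once in a tight four-centre arrangement, and it expected no outside help for the exchange. It thought the electron bookkeeping would be awkward with one hydride-like migrant and one oxygen-centred migrant. It argued that the nitrogen-oxygen bond should be weak and cheap to stretch, and it expected the hydroxyl group on the carbon to support positive character there. The barrier was expected to be high all the same.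

Where should the transition state lie? The forecaster judged that the product would gain stronger bonds than the reactant gives up, so the step should release energy. It reasoned that this would pull the transition state toward the reactant, but it thought the four-centre geometry would keep the migrating bonds fairly symmetric. Its guess was a central transition state.

And the lengths? The forecaster expected the hydrogen to sit roughly between its two partners, with its bond to carbon stretched beyond a normal bond. It thought the nitrogen-oxygen bond would be stretched substantially, since the oxygen would have a longer distance to swing over than the hydrogen.

The saddle point and the energies are the RGD1 data set's: electronic energies at B3LYP-D3/TZVP in the gas phase, each side as the set optimised it. The set assigned the saddle point to this reaction with a trained classifier and reports no path followed from it at a DFT level. Bond orders (Wiberg, IAO basis) and IAO charges are ours, at B3LYP-D3(BJ)/def2-SVP on the set's geometries.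

You begin with the hydrogen. The optimised saddle point has a C7-H7 distance of 1.43 Å at the transition state, and the forecast of 1.35 Å for C7-H7 came out 0.08 Å too short, which counts as a hit. On its other side you find an N1-H7 distance of 1.40 Å. What about the oxygen? The same structure shows an N1-O8 distance of 2.10 Å. As for that bond, the forecast of 1.90 Å for N1-O8 came out 0.20 Å too short. Toward the carbon the oxygen stands at a C7-O8 distance of 2.23 Å.

How far has each bond come in bond order? For the two breaking bonds: C7-H7 stands at 60% of its change in bond order, and N1-O8 stands at 67% of its change in bond order. For the two forming bonds: N1-H7 stands at 39% of its change in bond order, and C7-O8 stands at 18% of its change in bond order. Set a breaking bond beside a forming one at the same atom, and you read that C7-H7 is further along than N1-H7 at the transition state, while N1-O8 is further along than C7-O8 at the transition state. Over the whole ring, on average the four forming and breaking bonds stand at 46% of their change in bond order at the transition state. On the position of the saddle point, the blind forecast that the transition state would be central holds: this is a central transition state.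

Now you can ask about the energies. Between the two sides the calculation finds a reaction energy of -35.1 kcal/mol. The way back has a reverse barrier above the product that comes to 113.9 kcal/mol. In the forward direction the climb is a barrier above the reactant that comes to 78.8 kcal/mol. The blind forecast of 58.0 kcal/mol for the barrier came out 20.8 kcal/mol too low.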